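`CC(C)(C)[C:2]1=[C:1](C#N)[C@@H:4]2O[C@H:6]1[CH:9]=[CH:3]2`

A cyano group sits on C1 and a tert-butyl group on C2, the two carbons of one ring double bond. C4 is bonded to C1 and C6 to C2. These two bridgehead carbons each carry a hydrogen and are joined to each other through the oxygen bridge. C3 and C9 form the second ring double bond, with C3 bonded to C4 and C9 bonded to C6.

What does the step do to this skeleton? It is drawn as `CC(C)(C)[C:2]1=[C:1](C#N)[C@@H:4]2O[C@H:6]1[CH:9]=[CH:3]2>>CC(C)(C)[C:2]#[C:1]C#N.o1[cH:4][cH:3][cH:9][cH:6]1`. The step drawn here, read from left to right, is a retro-Diels-Alder loss of an alkyne from a 7-oxanorbornadiene to a furan.

Two bonds break, C4-C1 and C6-C2. In the drawing, C4-C3 rises to a double bond, C9-C6 rises to a double bond, and C3-C9 drops to a single bond. C2-C1 is drawn double on the left and triple on the right. The oxygen stays bonded to C4 and C6 in the furan.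

How hard should this be, judged from the structures alone? The forecaster reasoned that the furan ring and the conjugation of the cyano group with the new triple bond would favour fragmentation. It judged that these gains would be worth less than the two sigma bonds lost. It expected the electronic reaction energy to be positive on that account. The forecaster pictured a pericyclic transition state with both bonds stretching in concert. The furan ring taking shape should lower the cost of that climb.

Energies are given in electronic energy at ωB97M-V/def2-TZVP//B3LYP-D3(BJ)/def2-SVP in the gas phase, unless something else is named, and a barrier is counted from the reactant at its lowest located minimum. The climb to the saddle point comes out as a 39.0 kcal/mol barrier in electronic energy above the reactant at its lowest located minimum at ωB97M-V/def2-TZVP//B3LYP-D3(BJ)/def2-SVP in the gas phase. The blind forecast of 29.0 kcal/mol for the barrier in electronic energy above the reactant at its lowest located minimum at ωB97M-V/def2-TZVP//B3LYP-D3(BJ)/def2-SVP in the gas phase lies 10.0 kcal/mol under the calculated value.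

From where is this barrier counted? The path offers a second starting point of its own, and from there the calculation has a 39.0 kcal/mol barrier in electronic energy above the minimum at the reactant end of the path at ωB97M-V/def2-TZVP//B3LYP-D3(BJ)/def2-SVP in the gas phase.

Does the answer depend on the energy method? The geometries stay as they are while the method changes. With the saddle point and the minima on both sides kept as optimised at B3LYP-D3(BJ)/def2-SVP, the barrier in electronic energy above the reactant at its lowest located minimum in the gas phase comes to 31.5 kcal/mol at B3LYP-D3(BJ)/def2-SVP, 30.1 kcal/mol at B3LYP-D3(BJ)/def2-TZVP, 37.2 kcal/mol at PBE0-D3(BJ)/def2-SVP and 39.0 kcal/mol at ωB97M-V/def2-TZVP. Starting from the method of the geometries, in electronic energy in the gas phase, the change from B3LYP-D3(BJ)/def2-SVP to B3LYP-D3(BJ)/def2-TZVP//B3LYP-D3(BJ)/def2-SVP lowers the barrier, counted from the reactant at its lowest located minimum, by 1.4 kcal/mol. In electronic energy in the gas phase, the change from B3LYP-D3(BJ)/def2-SVP to PBE0-D3(BJ)/def2-SVP//B3LYP-D3(BJ)/def2-SVP raises the barrier, counted from the reactant at its lowest located minimum, by 5.7 kcal/mol.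

What does a surrounding continuum do to the barrier? Going from the gas phase to a conductor-like polarizable continuum model of acetonitrile at B3LYP-D3(BJ)/def2-SVP, in electronic energy, moves the barrier, counted from the reactant at its lowest located minimum, by 0.4 kcal/mol, which counts as about the same, and going from the gas phase to the SMD (solvation model based on density) continuum model of acetonitrile at B3LYP-D3(BJ)/def2-SVP, in electronic energy, moves the barrier, counted from the reactant at its lowest located minimum, by 0.1 kcal/mol, which counts as about the same. For the other solvent, going from the gas phase to a conductor-like polarizable continuum model of toluene at B3LYP-D3(BJ)/def2-SVP, in electronic energy, moves the barrier, counted from the reactant at its lowest located minimum, by 0.2 kcal/mol, which counts as about the same, and going from the gas phase to the SMD (solvation model based on density) continuum model of toluene at B3LYP-D3(BJ)/def2-SVP, in electronic energy, moves the barrier, counted from the reactant at its lowest located minimum, by 0.1 kcal/mol, which counts as about the same.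

Where does the step lead? The calculation finds a reaction energy in electronic energy between the minima at the two ends of the path at ωB97M-V/def2-TZVP//B3LYP-D3(BJ)/def2-SVP in the gas phase that comes to 11.8 kcal/mol. The path also has a reaction energy in electronic energy between the minima at the two ends of the path at B3LYP-D3(BJ)/def2-SVP in the gas phase that comes to 5.5 kcal/mol. The count closes with a reaction energy in electronic energy between the separate, relaxed molecules of the two sides at ωB97M-V/def2-TZVP//B3LYP-D3(BJ)/def2-SVP in the gas phase that comes to 16.0 kcal/mol. The blind forecast of 6.0 kcal/mol for the reaction energy in electronic energy between the separate, relaxed molecules of the two sides at ωB97M-V/def2-TZVP//B3LYP-D3(BJ)/def2-SVP in the gas phase lies 10.0 kcal/mol under the calculated value.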